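Look at the two molecules as drawn before you think about any energy. The diene `[CH2:4]=[CH:6]/[CH:9]=[CH:1]/C` carries a methyl group on C1, while C4 at the other end is a plain methylene end. The quinone `O=C1[CH:8]=[CH:3]C(=O)C(Cl)=C1` has two ring double bonds. One bears the chlorine; the other, C8-C3, bears only hydrogens, and each of its carbons sits next to a carbonyl group. Which bonds must change? C4-C8 forms and C1-C3 forms, and the product is `C[C@@H]1C=CC[C@@H]2C(=O)C=C(Cl)C(=O)[C@H]12`. The reacting atoms make a ring of six atoms at the transition state, and its shape is endo.

What would you say from the structures alone? The forecaster reasoned that the two carbonyl groups and the chlorine pull electron density out of the quinone. It reasoned that the methyl group pushes density into the diene, and that this density should gather at C4. The forecaster judged the orientation to be the less favourable electronic match of the two possible ones. It therefore expected a barrier beneath that of a plain diene and alkene pair, yet one that would still count. For the reaction energy, the forecaster argued that trading two pi bonds for two sigma bonds should release energy, and that the quinone's lost conjugation would take a little back.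

Now the convention for what comes next: the level is ωB97M-V/def2-TZVP//B3LYP-D3(BJ)/def2-SVP in the gas phase and the energies are given in electronic energy, unless something else is named; a barrier is counted from the separated molecules. For this saddle point the calculation gives a barrier in electronic energy above the separated molecules at ωB97M-V/def2-TZVP//B3LYP-D3(BJ)/def2-SVP in the gas phase that comes to 10.7 kcal/mol. On the height of the climb, the blind forecast of 14.5 kcal/mol for the barrier in electronic energy above the separated molecules at ωB97M-V/def2-TZVP//B3LYP-D3(BJ)/def2-SVP in the gas phase lies 3.8 kcal/mol over the calculated value. The two sides of the reaction are separated by a -42.3 kcal/mol reaction energy in electronic energy between the separate, relaxed molecules of the two sides at ωB97M-V/def2-TZVP//B3LYP-D3(BJ)/def2-SVP in the gas phase. The blind forecast of -31.0 kcal/mol for the reaction energy in electronic energy between the separate, relaxed molecules of the two sides at ωB97M-V/def2-TZVP//B3LYP-D3(BJ)/def2-SVP in the gas phase lies 11.3 kcal/mol over the calculated value.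

From where else can you count? The two partners form a complex, and from there you find a barrier in electronic energy above the complex of the two partners at ωB97M-V/def2-TZVP//B3LYP-D3(BJ)/def2-SVP in the gas phase that comes to 15.1 kcal/mol. At the level of the geometry itself, counted from the complex of the two partners the barrier in electronic energy at B3LYP-D3(BJ)/def2-SVP in the gas phase is 8.6 kcal/mol higher than counted from the separated molecules. One caution: in a basis of this size each partner borrows the other's basis functions once the two are close, which lowers the complex and the transition state by a few kcal/mol against the separated molecules (basis-set superposition).

What do other levels make of the same geometries? Side by side, with the saddle point and the minima on both sides kept as optimised at B3LYP-D3(BJ)/def2-SVP, the barrier in electronic energy above the separated molecules in the gas phase comes to 3.1 kcal/mol at B3LYP-D3(BJ)/def2-SVP, 7.5 kcal/mol at B3LYP-D3(BJ)/def2-TZVP, 6.6 kcal/mol at M06-2X/6-31G(d), 3.8 kcal/mol at PBE0-D3(BJ)/def2-TZVP and 10.7 kcal/mol at ωB97M-V/def2-TZVP. Finally the medium. For one model of acetonitrile, going from the gas phase to a conductor-like polarizable continuum model of acetonitrile at B3LYP-D3(BJ)/def2-SVP, in electronic energy, lowers the barrier, counted from the separated molecules, by 1.5 kcal/mol. For toluene, going from the gas phase to the SMD (solvation model based on density) continuum model of toluene at B3LYP-D3(BJ)/def2-SVP, in electronic energy, moves the barrier, counted from the separated molecules, by 0.6 kcal/mol, which counts as about the same.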